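We have two bonds to make and one to break in `C1CC1[C:8]#[CH:1].C[S:2][OH:5]>>C[S@@:2]([C:8](C1CC1)=[CH2:1])=[O:5]`: C1-H5 and C8-S2 form, and O5-H5 breaks. The step drawn here, read from left to right, is a syn addition of a sulfenic acid to an alkyne over five centres, giving the vinyl sulfoxide.

Let us walk round the atoms on the board. On the left, S2 carries a methyl group and O5, and O5 carries H5. On the right, S2 keeps its methyl group and O5 and has gained C8, while the former H5 now sits on C1. The alkyne brings C1 and C8: the cyclopropyl group stands on C8, and C1 is the terminal carbon with its own hydrogen. C1-C8 is a triple bond on the left and a double bond on the right, and S2-O5 goes from a single bond to a double bond. C1 becomes a methylene end, and C8 ends up holding the cyclopropyl group and the sulfur.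

So C1, C8, S2, O5 and H5 are the atoms we watch. How high is the saddle point between the two sides? Does that height stay the same when we keep the structures and change how we evaluate their energies? And where does the step end, relative to where it starts?

We need a common footing before any height goes on the board: energies are given in electronic energy at ωB97M-V/def2-TZVP//B3LYP-D3(BJ)/def2-SVP in the gas phase and a barrier is counted from the separated molecules, unless something else is named. With that agreed, the calculation finds a 12.7 kcal/mol barrier at ωB97M-V/def2-TZVP//B3LYP-D3(BJ)/def2-SVP in the gas phase, in electronic energy, above the separated molecules for this saddle point.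

Now we hold the structures still and change only the evaluation. Level after level on the same structures (the saddle point and the minima on both sides, from B3LYP-D3(BJ)/def2-SVP), the barrier in electronic energy above the separated molecules in the gas phase reads 6.8 kcal/mol at B3LYP-D3(BJ)/def2-SVP, 13.3 kcal/mol at B3LYP/6-31G(d), 6.8 kcal/mol at B3LYP-D3(BJ)/6-31G(d) and 12.7 kcal/mol at ωB97M-V/def2-TZVP. We take the level of the geometry as the reference for each comparison. From B3LYP-D3(BJ)/def2-SVP to B3LYP/6-31G(d)//B3LYP-D3(BJ)/def2-SVP the barrier, counted from the separated molecules, rises by 6.5 kcal/mol; both barriers are in electronic energy in the gas phase. Beside that we write the second comparison. From B3LYP-D3(BJ)/def2-SVP to B3LYP-D3(BJ)/6-31G(d)//B3LYP-D3(BJ)/def2-SVP the barrier, counted from the separated molecules, moves by 0.0 kcal/mol: the two values count as about the same; both barriers are in electronic energy in the gas phase.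

That leaves the far end of the path, the vinyl sulfoxide `C=C(C1CC1)[S@](C)=O`. The step has a reaction energy of -24.8 kcal/mol at ωB97M-V/def2-TZVP//B3LYP-D3(BJ)/def2-SVP in the gas phase, in electronic energy, between the minima at the two ends of the path. The same path shows a reaction energy of -17.7 kcal/mol at B3LYP-D3(BJ)/def2-SVP in the gas phase, in electronic energy, between the minima at the two ends of the path.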